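`C[C:1](=[S:8])[O:4][c:7]1ccccc1Oc1ccccc1>>C[C:1]([S:8][c:7]1ccccc1Oc1ccccc1)=[O:4]`

`COCc1cccc[c:7]1[O:4][C:1](C)=[S:8]>>COCc1cccc[c:7]1[S:8][C:1](C)=[O:4]`

Taken from left to right as drawn, each of the two reactions is a 1,3 shift of an aryl group from oxygen to sulfur in O-aryl thiono compounds.

In both the phenoxy member and the methoxymethyl member, the same four atoms react: the carbon C1, which carries a methyl group, the sulfur S8, the oxygen O4 and the benzene ring carbon C7. On the left-hand side of each reaction, C1 is doubly bonded to S8 and singly bonded to O4, and O4 links C1 to C7. The right-hand side is an isomer of the left-hand side: S8 links C1 to C7, and O4 is a carbonyl oxygen on C1. The new bond on the right-hand side is C7-S8, and the bond that is gone is C7-O4. O4-C1 rises to a double bond, and C1-S8 drops to a single bond. The one group that differs stands on the ring carbon directly bonded to C7. In the phenoxy member it is a phenoxy group, an oxygen atom bridging to a second benzene ring. In the methoxymethyl member it is a methoxymethyl group, a methylene carbon bonded to the ring and to a methoxy oxygen. On each side the group stands next to C7: the neighbouring ring carbon carries O4 on the left-hand side and S8 on the right-hand side. None of the group's own atoms is among the four reacting atoms.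

Only the kind of energy changes; level and medium stay B3LYP-D3(BJ)/def2-SVP and the gas phase; a difference of 1.0 kcal/mol or less is too close to call; above that, the lower reaction energy is the more negative or less positive one; either member's reaction energy is a difference between the reactant and the product, each at its lowest located minimum: right-hand side less left-hand side; the structures of reactants and products were optimised once, at B3LYP-D3(BJ)/def2-SVP, and their harmonic frequencies come from that level too; a molecule's zero-point-corrected energy takes in, beside the electronic energy, the energy that its harmonic vibrations keep at absolute zero.

In electronic energy the phenoxy member shows a reaction energy of -11.9 kcal/mol, the methoxymethyl member one of -10.2 kcal/mol, so that the phenoxy member lies 1.7 kcal/mol lower.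

The phenoxy member has a reaction energy of -12.6 kcal/mol in the zero-point-corrected energy, the methoxymethyl member one of -10.8 kcal/mol; the two differ by 1.8 kcal/mol, with the phenoxy member the lower.

Run the methoxymethyl member's reaction forwards and the phenoxy member's backwards, on paper: the energy of that exchange is the methoxymethyl member's reaction energy less the phenoxy member's.

The shifts from electronic energy to the zero-point-corrected energy are -0.7 kcal/mol (the phenoxy member) and -0.6 kcal/mol (the methoxymethyl member); that takes the difference from +1.7 kcal/mol to +1.8 kcal/mol: a change of 0.1 kcal/mol.

In this class, where 160 pairs of 145 reactions are counted, the median sizes are 0.6 kcal/mol for the shift of a reaction energy and 0.1 kcal/mol for the change of a difference; in eight pairs out of ten the change stays at 0.1 kcal/mol or less; for the 60 pairs that can be ranked in electronic energy, the ranking in the zero-point-corrected energy is the same in 57, reversed in none and too close to call in 3; this pair is one of the pairs counted for the class.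

For one more pair from the class, no correction is applied: the difference in electronic energy is taken over in the zero-point-corrected energy, and eight times out of ten that misses by 0.1 kcal/mol or less; the lower member stays the lower in 57 of 60 pairs that can be ranked; one reaction energy alone shifts by 0.6 kcal/mol in the median, at least double the 0.1 kcal/mol of a difference; whether the harmonic treatment is right in itself, these counts do not say.

Held against that rule, this pair's difference changes by 0.1 kcal/mol, within the rule's 0.1 kcal/mol; and the phenoxy member keeps the lower reaction energy from electronic energy to the zero-point-corrected energy.

How often such an estimate holds was counted on some computed cases of the class; for further cases it may hold less often.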